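`C/[N+:6]([CH2-:7])=[CH:8]\C#N.CC(=O)O[CH:4]=[CH2:5]`

Before any number is quoted, which bonds have to be made? The bonds C8-C5 and C7-C4 form, and they join `C/[N+:6]([CH2-:7])=[CH:8]\C#N` to `CC(=O)O[CH:4]=[CH2:5]`. C8 carries the cyano group, C7 is the methylene end on N6, and C4 carries the acetoxy group. In the product `CC(=O)O[C@@H:4]1[CH2:7][N:6](C)[C@@H:8](C#N)[CH2:5]1` a five-membered ring is drawn, and C5-C4 and N6-C8 each drop to a single bond. The transition state has the exo shape.

How high is the saddle point, and what does that phrase refer to? A height needs a convention, stated once: the level is ωB97M-V/def2-TZVP//B3LYP-D3(BJ)/def2-SVP in the gas phase and the energies are given in electronic energy, unless something else is named; a barrier is counted from the separated molecules. On that footing the calculation finds a barrier in electronic energy above the separated molecules at ωB97M-V/def2-TZVP//B3LYP-D3(BJ)/def2-SVP in the gas phase that comes to 1.9 kcal/mol.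

That figure leaves the vibrations aside. What does the zero-point energy do to it? With this term included, going from electronic energy to electronic energy with zero-point energy at B3LYP-D3(BJ)/def2-SVP in the gas phase raises the barrier, counted from the separated molecules, by 1.5 kcal/mol. The result is a barrier in electronic energy with zero-point energy above the separated molecules at ωB97M-V/def2-TZVP//B3LYP-D3(BJ)/def2-SVP in the gas phase that comes to 3.3 kcal/mol.

What of the thermal terms? In the computed frequencies, going from electronic energy to enthalpy at B3LYP-D3(BJ)/def2-SVP in the gas phase moves the barrier, counted from the separated molecules, by 0.9 kcal/mol, which counts as about the same. The saddle point then shows a barrier in enthalpy above the separated molecules at ωB97M-V/def2-TZVP//B3LYP-D3(BJ)/def2-SVP in the gas phase that comes to 2.8 kcal/mol.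

Two molecules become one species at the saddle point. What is the height in free energy? As for this correction, going from electronic energy to free energy (harmonic, 1 atm) at B3LYP-D3(BJ)/def2-SVP in the gas phase raises the barrier, counted from the separated molecules, by 13.1 kcal/mol. Computed this way, the step has a barrier in free energy (harmonic, 1 atm) above the separated molecules at ωB97M-V/def2-TZVP//B3LYP-D3(BJ)/def2-SVP in the gas phase that comes to 15.0 kcal/mol.

Does the treatment of the low modes matter? With the other treatment, the same saddle point has a barrier in free energy (low modes after Grimme, 1 atm) above the separated molecules at ωB97M-V/def2-TZVP//B3LYP-D3(BJ)/def2-SVP in the gas phase that comes to 16.5 kcal/mol.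

One choice remains, the standard state. For a dissolved species the standard state of a free energy is a fixed concentration of one mole per litre, whereas for a gas it is a fixed pressure. Which number belongs to that concentration? With the low modes damped, the step shows a barrier in free energy (low modes after Grimme, 1 M) above the separated molecules at ωB97M-V/def2-TZVP//B3LYP-D3(BJ)/def2-SVP in the gas phase that comes to 14.6 kcal/mol. With the harmonic treatment, the optimised structure yields a barrier in free energy (harmonic, 1 M) above the separated molecules at ωB97M-V/def2-TZVP//B3LYP-D3(BJ)/def2-SVP in the gas phase that comes to 13.1 kcal/mol.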